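What happens at the reacting atoms of this step, and how much does its barrier depend on the calculation?

Let us take it from the drawing, `CC/[CH:7]=[C:9](/C(=[OH+])[CH:4]=[CH2:1])C(F)(F)F>>CC[C@H:7]1[CH2:1][CH+:4]C(O)=[C:9]1C(F)(F)F`, where a trifluoromethyl group sits on C9 and an ethyl group on C7. The step drawn here, read from left to right, is a Nazarov cyclisation.

The reactant is a single open-chain cation. At its centre stands a carbon doubly bonded to an oxygen, and that oxygen bears a hydrogen and the formal positive charge. On one side of the central carbon lies a vinyl arm, with C4 doubly bonded to the methylene end C1. C4 carries one hydrogen, and C1 carries two. On the other side lies the second arm, with C9 doubly bonded to C7. C9 carries the trifluoromethyl group, and C7 carries one hydrogen and the ethyl group. Read along the backbone, C1, C4, the central carbon, C9 and C7 make one unbranched chain of five carbons, with C1 and C7 at its two ends.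

Three of the bonds between labelled atoms change. The C1-C7 bond forms between those two chain ends. C1-C4 drops to a single bond, and C9-C7 drops to a single bond.

The product is a cation with a five-membered carbon ring, closed by the new bond. C7 is now a ring stereocentre, drawn with a defined configuration, and C1 is a ring methylene. The formal positive charge stands on C4. The old carbonyl carbon now bears a hydroxyl group and a double bond to C9.

Both barriers are electronic energies in the gas phase, counted from the reactant at its lowest located minimum, on geometries from B3LYP-D3(BJ)/def2-SVP. This step's barrier reads 19.3 kcal/mol at B3LYP-D3(BJ)/def2-SVP and 19.3 kcal/mol at B3LYP-D3(BJ)/def2-TZVP, a move by 0.0 kcal/mol. That move has a median of -0.4 kcal/mol in its class (133 steps computed alike) and runs from -1.4 kcal/mol to +0.2 kcal/mol in eight of ten: this step lies inside that span. Between B3LYP-D3(BJ)/def2-SVP and B3LYP-D3(BJ)/def2-TZVP the class's median move is small, -0.4 kcal/mol: on a next step of this class computed alike it is the allowance that counts: 1.0 kcal/mol around the barrier at B3LYP-D3(BJ)/def2-SVP with the median added, as in eight of ten or more of these steps. This step's own sum, 18.9 kcal/mol, misses its barrier at B3LYP-D3(BJ)/def2-TZVP by 0.4 kcal/mol: within the allowance; with nothing added the two barriers lie 0.0 kcal/mol apart; this step is itself among the 133 steps counted.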